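`Brc1ccc([C@H:4]2[CH:3]=[CH:7][CH2:2]2)cc1`

The bonds to be made and broken all lie among four carbons, C2, C3, C4 and C7, in this reaction: `Brc1ccc([C@H:4]2[CH:3]=[CH:7][CH2:2]2)cc1>>Brc1ccc(/[CH:4]=[CH:3]/[CH:7]=[CH2:2])cc1`. As drawn, from left to right, this step is an electrocyclic ring opening of a cyclobutene. C4-C2 breaks, and it is the one link between two atoms that goes outright. C4-C3 rises to a double bond. C7-C2 rises to a double bond. C3-C7 drops to a single bond. No pair of atoms that starts unbonded ends up bonded, so both new double bonds arise between atoms that are already joined.

The reactant is a four-membered carbon ring with one double bond and a para-bromophenyl group on one ring carbon. Going round the ring as drawn, C4 is joined to C3, C3 to C7, C7 to C2 and C2 back to C4. C4 is the carbon with the para-bromophenyl group: it bears one hydrogen and is a stereocentre, with its configuration written into the reactant. C3 and C7 are the two alkene carbons, each with one hydrogen. C2 is the ring methylene, with two hydrogens. The bromine stands on the benzene ring, opposite the point of attachment, and neither the benzene ring nor the carbon-bromine bond is among the bonds that change.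

The product is an open-chain diene with the stereocentre gone: C4 and C3 now share a double bond drawn trans, with the para-bromophenyl group on C4 and the rest of the chain on C3, and C2 is a methylene end double-bonded to C7.

Counted from the reactant at its lowest located minimum; in this class one molecule passes through the saddle point; all at B3LYP-D3(BJ)/def2-SVP, geometries and harmonic frequencies too, as an ideal gas at 298.15 K and 1 atm. Added here are the changes in zero-point energy and thermal enthalpy and the entropy term, which is minus the temperature times the change in entropy. The barrier goes from 27.3 kcal/mol in electronic energy to 25.9 kcal/mol in free energy: by -1.4 kcal/mol. Over 208 counted reactions of the class: a median of -1.8 kcal/mol, -2.5 kcal/mol to -1.3 kcal/mol for four in five; here it lies inside that range. Taking 1.8 kcal/mol off the electronic barrier of each of these reactions gave the one in free energy to within 0.7 kcal/mol in at least four cases in five: the margin to keep. For this reaction the median correction gives 25.5 kcal/mol, the computed barrier 25.9 kcal/mol: a gap of 0.4 kcal/mol, inside the margin.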